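In `c1cc(C2OCCO2)c[n:5]c1.C[C:8](=[O:4])[O:2][OH:9]>>c1cc(C2OCCO2)c[n+:5]([O-:9])c1.C[C:8]([OH:4])=[O:2]` the bonds N5-O9 and H9-O4 have to be made, and the bonds O9-H9 and O9-O2 have to be broken.

As drawn, from left to right, this step is an oxidation of a pyridine at nitrogen to its N-oxide by a peracid.

What does the nitrogen partner bring to these bonds? The pyridine `c1c[n:5]cc(C2OCCO2)c1` is a six-membered ring of five carbons and the nitrogen N5. As drawn, N5 carries neither a hydrogen nor a charge, and each of its two ring neighbours is a carbon bearing one hydrogen. One of those neighbours stands between N5 and the ring carbon that bears the substituent. That substituent is a five-membered ring of two oxygens and three carbons, two of them methylene carbons, and it is joined through the carbon between its two oxygens.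

What does the oxygen partner bring? In the peracid `C[C:8](=[O:4])[O:2][OH:9]`, C8 bears a methyl group, O4 by a double bond and O2 by a single bond. O2 is joined to O9, and O9 bears H9. The atoms O4, C8, O2, O9 and H9 make up an open chain, with O4 and H9 at its two ends.

What is new at nitrogen? In `[O-:9][n+:5]1cccc(C2OCCO2)c1`, O9 is bound to N5 alone. O9 carries a formal negative charge, and N5 carries a formal positive charge.

What is new in the other product? In `C[C:8](=[O:2])[OH:4]`, O4 bears the former H9. C8-O4 drops to a single bond, and O2-C8 rises to a double bond.

In this class two molecules meet at the saddle point; its barriers here are measured from the separated molecules, at B3LYP-D3(BJ)/def2-SVP, on that level's own geometries and harmonic frequencies, each gas ideal at 1 atm, 298.15 K.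

A free energy of activation holds more than the electronic barrier: the changes in zero-point energy and thermal enthalpy, and the entropy change times minus the temperature.

This step has an electronic barrier of 11.7 kcal/mol; in free energy it stands at 21.4 kcal/mol: a correction of +9.7 kcal/mol.

The entropy term alone comes to +9.8 kcal/mol: at the saddle point two molecules move as one unit, and free motion has turned into vibration.

The median of the corrections over 58 counted steps of this class is +10.2 kcal/mol; between +9.7 kcal/mol and +12.4 kcal/mol lie four of five; the step told here lies at the lower end of that range.

For a further step of the class: its electronic barrier plus 10.2 kcal/mol, margin 2.2 kcal/mol: enough in at least four of five counted steps.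

11.7 kcal/mol plus 10.2 kcal/mol makes 21.9 kcal/mol; computed: 21.4 kcal/mol; the gap, 0.5 kcal/mol, lies inside the margin.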